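`O=[N+]([O-])c1ccc([C@@H:9]([O:6][CH:5]=[CH2:7])[CH:8]=[CH2:2])cc1`

Two unsaturated groups flank a single oxygen in this ether. On one side, O6 carries a vinyl group, with C5 doubly bonded to C7. On the other, O6 is bonded to C9, a carbon that also bears a para-nitrophenyl group and a second vinyl group, with C8 doubly bonded to C2. The nitro group stands on the benzene ring opposite C9, outside the chain of reacting atoms.

The step as drawn is `O=[N+]([O-])c1ccc([C@@H:9]([O:6][CH:5]=[CH2:7])[CH:8]=[CH2:2])cc1>>O=[N+]([O-])c1ccc(/[CH:9]=[CH:8]\[CH2:2][CH2:7][CH:5]=[O:6])cc1`.

Reading from left to right, C7-C2 forms and O6-C9 breaks. C5-O6 rises to a double bond, and C9-C8 rises to a double bond. C7-C5 drops to a single bond, and C8-C2 drops to a single bond. The product carries an aldehyde group at C5 and keeps the para-nitrophenyl group on C9.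

As drawn, from left to right, this step is a Claisen-type [3,3]-sigmatropic rearrangement of an allyl vinyl or allyl aryl ether, sulfide or amine.

The saddle point and the minima on both sides were optimised at B3LYP-D3(BJ)/def2-SVP, and at that saddle point the reacting atoms form a ring of six atoms in a boat shape. The levels B3LYP/6-31G(d) and PBE0-D3(BJ)/def2-SVP enter as single points on those geometries. What does each of them do to the barrier of the geometry's own level? How high does the barrier stand at each level, and what becomes of the reaction energy? The comparison concerns this one saddle point and its two minima, and it ranks none of the levels.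

Here energies are given in electronic energy at B3LYP-D3(BJ)/def2-SVP in the gas phase and a barrier is counted from the reactant at its lowest located minimum, unless something else is named.

The shifts come ahead of the barriers themselves. Set against B3LYP-D3(BJ)/def2-SVP, B3LYP/6-31G(d)//B3LYP-D3(BJ)/def2-SVP moves the barrier, counted from the reactant at its lowest located minimum, by 0.2 kcal/mol: the two values count as about the same; both barriers are in electronic energy in the gas phase.

The other functional name comes next. Set against B3LYP-D3(BJ)/def2-SVP, PBE0-D3(BJ)/def2-SVP//B3LYP-D3(BJ)/def2-SVP raises the barrier, counted from the reactant at its lowest located minimum, by 3.7 kcal/mol; both barriers are in electronic energy in the gas phase.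

How high, then, does the barrier stand at each level? Keeping the structures of the saddle point and of the minima on both sides as B3LYP-D3(BJ)/def2-SVP gave them, the barrier in electronic energy above the reactant at its lowest located minimum in the gas phase is 29.4 kcal/mol at B3LYP-D3(BJ)/def2-SVP, 29.6 kcal/mol at B3LYP/6-31G(d) and 33.1 kcal/mol at PBE0-D3(BJ)/def2-SVP.

The two ends of the step remain to be compared. The calculation assigns the step a reaction energy that comes to -20.7 kcal/mol in electronic energy between the reactant and the product, each at its lowest located minimum at B3LYP-D3(BJ)/def2-SVP in the gas phase. Next comes a reaction energy that comes to -22.3 kcal/mol in electronic energy between the reactant and the product, each at its lowest located minimum at B3LYP/6-31G(d)//B3LYP-D3(BJ)/def2-SVP in the gas phase. The remaining single point gives a reaction energy that comes to -21.9 kcal/mol in electronic energy between the reactant and the product, each at its lowest located minimum at PBE0-D3(BJ)/def2-SVP//B3LYP-D3(BJ)/def2-SVP in the gas phase.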